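Question: how high is the barrier of the step `C[C:6]#[N+:2][O-:4].COC(=O)C1=CC(=O)[CH:9]=[CH:1]C1=O>>COC(=O)C1=CC(=O)[C@@H:9]2[C:6](C)=[N:2][O:4][C@@H:1]2C1=O`, and from where is it counted?

In the first reactant a methyl group sits on C6, which is triply bonded to N2. N2 is joined to O4, which carries the negative formal charge. In the second reactant, C9 and C1 each bear one hydrogen, and each stands beside a ring carbonyl group. The ester group sits on the other double bond of the six-membered ring. In the drawing, C6-C9 and O4-C1 form, C6-N2 drops to a double bond, and C9-C1 drops to a single bond. The product carries a new ring of five atoms fused to the six-membered ring.

The step drawn here, read from left to right, is a 1,3-dipolar cycloaddition of a nitrile oxide to an alkene.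

The forecaster reasoned that the carbonyl groups on either side of C9-C1 should make that bond strongly electron-poor. The forecaster judged that the ester group should sharpen the match with the nitrile oxide. The forecaster thought the methyl group on C6 should add only mild hindrance. The forecaster concluded that the barrier should lie below that of a nitrile oxide adding to a plain alkene. For the energy of the whole step, the forecaster reasoned that turning pi bonds into sigma bonds and closing a ring should release energy. The forecaster assumed that lost conjugation across the ring should give some of this back. The forecaster judged that relief of the reactive double bond should make up for that loss.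

The setting, unless another is named: electronic energy, ωB97M-V/def2-TZVP//B3LYP-D3(BJ)/def2-SVP, the gas phase, with a barrier measured from the separated molecules.

For this saddle point the calculation gives a barrier that comes to 7.2 kcal/mol in electronic energy above the separated molecules at ωB97M-V/def2-TZVP//B3LYP-D3(BJ)/def2-SVP in the gas phase. As for that height, the blind forecast of 10.0 kcal/mol for the barrier in electronic energy above the separated molecules at ωB97M-V/def2-TZVP//B3LYP-D3(BJ)/def2-SVP in the gas phase came out 2.8 kcal/mol too high.

The two partners also meet in a complex at the reactant end of the path, and that minimum is a second starting point. Counted from there, the same saddle point shows a barrier that comes to 15.3 kcal/mol in electronic energy above the complex of the two partners at ωB97M-V/def2-TZVP//B3LYP-D3(BJ)/def2-SVP in the gas phase.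

The gap between the two starting points is a quantity of its own. Counted from the complex of the two partners the barrier in electronic energy at B3LYP-D3(BJ)/def2-SVP in the gas phase is 11.0 kcal/mol higher than counted from the separated molecules. One caution: in a basis of this size each partner borrows the other's basis functions once the two are close, which lowers the complex and the transition state by a few kcal/mol against the separated molecules (basis-set superposition).

The next question is the level of theory, with the structures kept as they are. Level after level on the same structures (the saddle point and the minima on both sides, from B3LYP-D3(BJ)/def2-SVP), the barrier in electronic energy above the separated molecules in the gas phase reads 2.6 kcal/mol at B3LYP-D3(BJ)/def2-SVP, 9.7 kcal/mol at B3LYP/6-31G(d), 2.1 kcal/mol at PBE0-D3(BJ)/def2-SVP, 4.9 kcal/mol at PBE0-D3(BJ)/def2-TZVP and 7.2 kcal/mol at ωB97M-V/def2-TZVP. A first comparison starts from the level of the geometry: from B3LYP-D3(BJ)/def2-SVP to B3LYP/6-31G(d)//B3LYP-D3(BJ)/def2-SVP the barrier, counted from the separated molecules, rises by 7.1 kcal/mol; both barriers are in electronic energy in the gas phase. A second comparison starts from the same place: from B3LYP-D3(BJ)/def2-SVP to PBE0-D3(BJ)/def2-SVP//B3LYP-D3(BJ)/def2-SVP the barrier, counted from the separated molecules, moves by 0.5 kcal/mol: the two values count as about the same; both barriers are in electronic energy in the gas phase. A third comparison completes the set: from B3LYP-D3(BJ)/def2-SVP to PBE0-D3(BJ)/def2-TZVP//B3LYP-D3(BJ)/def2-SVP the barrier, counted from the separated molecules, rises by 2.3 kcal/mol; both barriers are in electronic energy in the gas phase.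

What remains is where the step leads. The path ends with a -34.7 kcal/mol reaction energy in electronic energy between the minima at the two ends of the path at ωB97M-V/def2-TZVP//B3LYP-D3(BJ)/def2-SVP in the gas phase. The geometry's level gives a -24.5 kcal/mol reaction energy in electronic energy between the minima at the two ends of the path at B3LYP-D3(BJ)/def2-SVP in the gas phase. The two sides show a -42.8 kcal/mol reaction energy in electronic energy between the separate, relaxed molecules of the two sides at ωB97M-V/def2-TZVP//B3LYP-D3(BJ)/def2-SVP in the gas phase. The blind forecast of -40.0 kcal/mol for the reaction energy in electronic energy between the separate, relaxed molecules of the two sides at ωB97M-V/def2-TZVP//B3LYP-D3(BJ)/def2-SVP in the gas phase came out 2.8 kcal/mol too high.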